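The bonds to make and break can be read straight from the drawing, `CC(=O)/[CH:5]=[N+:3](/C)[O-:9].CC/[CH:1]=[CH:7]/C>>CC[C@H:1]1[C@@H:5](C(C)=O)[N:3](C)[O:9][C@@H:7]1C`. C5-C1 forms and O9-C7 forms, and these are the two new bonds. C5-N3 drops to a single bond, and C1-C7 drops to a single bond. Now for what each partner brings. On the nitrone, C5 carries the acetyl group, N3 carries a methyl group and a formal positive charge, and O9 carries a formal negative charge. On the alkene, C1 carries an ethyl group and C7 carries a methyl group. In the product, C1, C5, N3, O9 and C7 make a ring of five atoms, and the formal charges on N3 and O9 are gone. The step drawn here, read from left to right, is a 1,3-dipolar cycloaddition of a nitrone to an alkene. The transition state in this calculation is endo, with the acetyl carbonyl group s-trans to the reacting C5-N3 double bond.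

What I want from a calculation is a number for the barrier, and one saddle point can be quoted in several ways. Which kind of energy is meant? Counted from where? Unless something else is named, barriers are counted from the separated molecules and given in electronic energy, in the gas phase, at ωB97M-V/def2-TZVP//B3LYP-D3(BJ)/def2-SVP. In those terms the step carries a barrier that comes to 16.1 kcal/mol in electronic energy above the separated molecules at ωB97M-V/def2-TZVP//B3LYP-D3(BJ)/def2-SVP in the gas phase. Zero-point energy comes in next, and the step now shows a barrier that comes to 17.5 kcal/mol in electronic energy with zero-point energy above the separated molecules at ωB97M-V/def2-TZVP//B3LYP-D3(BJ)/def2-SVP in the gas phase. With enthalpy the step has a barrier that comes to 16.8 kcal/mol in enthalpy above the separated molecules at ωB97M-V/def2-TZVP//B3LYP-D3(BJ)/def2-SVP in the gas phase. With free energy I read a barrier that comes to 31.3 kcal/mol in free energy (harmonic, 1 atm) above the separated molecules at ωB97M-V/def2-TZVP//B3LYP-D3(BJ)/def2-SVP in the gas phase. A second treatment of the low modes brings a barrier that comes to 31.5 kcal/mol in free energy (low modes after Grimme, 1 atm) above the separated molecules at ωB97M-V/def2-TZVP//B3LYP-D3(BJ)/def2-SVP in the gas phase. The standard state of a dissolved species is a fixed reference concentration, whereas a gas is referred to a fixed pressure. On that footing the harmonic treatment gives a barrier that comes to 29.4 kcal/mol in free energy (harmonic, 1 M) above the separated molecules at ωB97M-V/def2-TZVP//B3LYP-D3(BJ)/def2-SVP in the gas phase. The second low-mode treatment, on the same footing, gives a barrier that comes to 29.6 kcal/mol in free energy (low modes after Grimme, 1 M) above the separated molecules at ωB97M-V/def2-TZVP//B3LYP-D3(BJ)/def2-SVP in the gas phase.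

Now the zero. Two molecules have to meet, and the calculation also offers the complex that they form as a place to start the count. From that complex the electronic count gives a barrier that comes to 21.6 kcal/mol in electronic energy above the complex of the two partners at ωB97M-V/def2-TZVP//B3LYP-D3(BJ)/def2-SVP in the gas phase. The free-energy count from the complex gives a barrier that comes to 25.6 kcal/mol in free energy (harmonic, 1 atm) above the complex of the two partners at ωB97M-V/def2-TZVP//B3LYP-D3(BJ)/def2-SVP in the gas phase. With the second low-mode treatment, that count gives a barrier that comes to 24.0 kcal/mol in free energy (low modes after Grimme, 1 atm) above the complex of the two partners at ωB97M-V/def2-TZVP//B3LYP-D3(BJ)/def2-SVP in the gas phase. How far apart do the two zeros lie? Counted from the complex of the two partners the barrier in electronic energy at B3LYP-D3(BJ)/def2-SVP in the gas phase is 7.4 kcal/mol higher than counted from the separated molecules. Keep basis-set superposition in mind: with a double-zeta basis, partners that sit close use each other's basis functions, so the complex and the saddle point both come out a few kcal/mol too low relative to the separated molecules.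

Where does the step lead? The path has a reaction energy of -19.0 kcal/mol in electronic energy between the minima at the two ends of the path at B3LYP-D3(BJ)/def2-SVP in the gas phase. The step shows a reaction energy of -26.6 kcal/mol in electronic energy between the minima at the two ends of the path at ωB97M-V/def2-TZVP//B3LYP-D3(BJ)/def2-SVP in the gas phase.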